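Start with the drawing of `C=C(C)/[CH:7]=[CH:3]\[CH:8]=[CH:4]/[CH3:5]`. An isopropenyl group sits on C7, and C7 carries a double bond to C3. At the far end of the chain a methyl carbon, C5, hangs on C4, which is double-bonded to C8. The product `[CH2:5]=[CH:4]/[CH:8]=[CH:3]\[CH2:7]C(=C)C` keeps the isopropenyl group on C7, but C7 now has no double bond in the chain. To get there, H5 has to travel from one end of the chain to the other: H5-C5 breaks and H5-C7 forms. C5-C4 and C8-C3 each rise to a double bond, while C4-C8 and C3-C7 each drop to a single bond.

The forecaster pictured a hydrogen shift across this chain, with a carbon-hydrogen bond partly broken while the hydrogen bridged the gap. It reasoned that this cost would set the barrier. It thought the isopropenyl group on C7 would ease the transition state and the reactant alike, and it expected a small net effect on the barrier. The forecaster expected the product to lie above the reactant. It reasoned that C7 would turn tetrahedral and cut the isopropenyl group off from the diene. It argued that swapping an internal double bond for a terminal one at C5 would push the same way. It judged that easing the cis geometry would pull back only part of this.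

Now for the figures. What follows is electronic energy at ωB97M-V/def2-TZVP on geometries from B3LYP-D3(BJ)/def2-SVP in the gas phase wherever nothing else is named, with each barrier counted from the reactant at its lowest located minimum. The bare climb in the calculation is a 39.3 kcal/mol barrier in electronic energy above the reactant at its lowest located minimum at ωB97M-V/def2-TZVP//B3LYP-D3(BJ)/def2-SVP in the gas phase. The blind forecast of 35.0 kcal/mol for the barrier in electronic energy above the reactant at its lowest located minimum at ωB97M-V/def2-TZVP//B3LYP-D3(BJ)/def2-SVP in the gas phase was 4.3 kcal/mol too low. The two ends of the step stand apart by a reaction energy of 1.4 kcal/mol in electronic energy between the separate, relaxed molecules of the two sides at ωB97M-V/def2-TZVP//B3LYP-D3(BJ)/def2-SVP in the gas phase. As for the energy of the whole step, the blind forecast of 4.0 kcal/mol for the reaction energy in electronic energy between the separate, relaxed molecules of the two sides at ωB97M-V/def2-TZVP//B3LYP-D3(BJ)/def2-SVP in the gas phase was 2.6 kcal/mol too high.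

Back at the saddle point, anyone planning a reaction has to decide which barrier to quote, since each kind of energy gives its own figure. Putting in zero-point energy gives a 35.9 kcal/mol barrier in electronic energy with zero-point energy above the reactant at its lowest located minimum at ωB97M-V/def2-TZVP//B3LYP-D3(BJ)/def2-SVP in the gas phase. With enthalpy the figure is a 35.2 kcal/mol barrier in enthalpy above the reactant at its lowest located minimum at ωB97M-V/def2-TZVP//B3LYP-D3(BJ)/def2-SVP in the gas phase. Going on to free energy, the calculation has a 37.2 kcal/mol barrier in free energy (harmonic, 1 atm) above the reactant at its lowest located minimum at ωB97M-V/def2-TZVP//B3LYP-D3(BJ)/def2-SVP in the gas phase. Treating the low modes after Grimme gives a 36.9 kcal/mol barrier in free energy (low modes after Grimme, 1 atm) above the reactant at its lowest located minimum at ωB97M-V/def2-TZVP//B3LYP-D3(BJ)/def2-SVP in the gas phase. For dissolved molecules the standard state of a free energy is the fixed concentration at which every species is taken to be present. On that footing the harmonic figure is a 37.2 kcal/mol barrier in free energy (harmonic, 1 M) above the reactant at its lowest located minimum at ωB97M-V/def2-TZVP//B3LYP-D3(BJ)/def2-SVP in the gas phase. The Grimme treatment on the same footing gives a 36.9 kcal/mol barrier in free energy (low modes after Grimme, 1 M) above the reactant at its lowest located minimum at ωB97M-V/def2-TZVP//B3LYP-D3(BJ)/def2-SVP in the gas phase.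

The count can also begin at a second starting point, and for the same saddle point the calculation then has a 37.1 kcal/mol barrier in electronic energy above the minimum at the reactant end of the path at ωB97M-V/def2-TZVP//B3LYP-D3(BJ)/def2-SVP in the gas phase.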